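`C/[CH:6]=[C:5](N)/[CH:1]=[C:4](/C)N>>C[CH:6]1[C:5](N)=[CH:1][C:4]1(C)N` is the first reaction and `C[C:12](C)=[C:11](O)/[N:13]=[CH:8]/C>>C[CH:12](C)[C:11](O)=[N+:13]=[C-:8]C` is the second reaction. Do the barriers of these reactions keep their order and their distance from each other on the way from electronic energy to free energy?

Before any energy is asked for, it has to be known what each molecule is and what happens to it. Begin with the first reaction. Its reactant `C/[CH:6]=[C:5](N)/[CH:1]=[C:4](/C)N` is an open chain of carbon atoms with two double bonds joined by a single bond, and the four atoms of that unit run C6, C5, C1, C4. What sits on these four atoms? C6 carries a methyl group and a hydrogen. C5 carries an amino group. C1 carries a hydrogen. C4 carries a methyl group and the second amino group. Which bonds change? The two ends of the unit meet: C4-C6 forms. Inside the chain the double bonds move: C5-C6 drops to a single bond, C5-C1 rises to a double bond, and C4-C1 drops to a single bond. One bond forms and none breaks. At the saddle point the reacting atoms form a ring of four atoms. What is there at the end that was absent at the start? The product `CC1C(N)=CC1(C)N` holds a ring of four carbon atoms with one double bond in it. Both amino groups and both methyl groups still stand on the carbon atoms that bore them.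

Now the second reaction. Its reactant `C[C:12](C)=[C:11](O)/[N:13]=[CH:8]/C` is also an open chain with two double bonds joined by a single bond, but one of the four atoms is a nitrogen: the unit runs C12, C11, N13, C8. What sits on them? C12 carries two methyl groups. C11 carries a hydroxyl group. N13 carries nothing outside the chain. C8 carries a methyl group and the hydrogen H8. Which bonds change? H8 moves from one end of the unit to the other: C8-H8 breaks and C12-H8 forms. Along the chain, C11-C12 drops to a single bond and C11-N13 rises to a double bond. One bond forms and one breaks. The double bond between the nitrogen and the carbon that gives up its hydrogen is drawn double on both sides. What is new at the end? The product `C[CH:12](C)[C:11](O)=[N+:13]=[C-:8]C` stays an open chain. C12 now bears a hydrogen beside its two methyl groups, N13 stands between two double bonds with a formal positive charge, and C8 bears a formal negative charge.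

Where are the two alike, read off the drawings alone? Each starts from an open chain, each has a unit of four atoms with two double bonds, and each bears methyl groups and a group bound through a heteroatom. Where do they part? One unit is all carbon, the other contains nitrogen. One molecule bears amino groups, the other a hydroxyl group. One product is a ring without formal charges, the other an open chain with two of them. One point of the comparison can be stated exactly: in the second reaction a hydrogen is among the atoms whose bonds form or break, in the first reaction none is; both start from one molecule and end as one. The drawings show other differences beside this one.

At what level, in what medium and from which zero are the barriers counted? All barriers here stand at ωB97M-V/def2-TZVP on geometries from B3LYP-D3(BJ)/def2-SVP in the gas phase; each barrier is counted from the minimum at the reactant end of the path. Where do the terms beyond the electronic energy come from? The frequencies at B3LYP-D3(BJ)/def2-SVP give the zero-point and thermal terms; the temperature is 298.15 K. Now the five kinds of energy, one reaction at a time. The first reaction's barrier in kcal/mol: electronic energy 51.1; with zero-point energy 49.0; enthalpy 48.9; free energy (harmonic, 1 atm) 49.2; free energy (low modes after Grimme, 1 M) 49.2. The second reaction's barrier in kcal/mol: electronic energy 53.4; with zero-point energy 50.2; enthalpy 49.8; free energy (harmonic, 1 atm) 50.7; free energy (low modes after Grimme, 1 M) 50.6.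

What does zero-point energy do to each barrier? Adding zero-point energy moves the second reaction's barrier by -3.2 kcal/mol and the first reaction's by -2.1 kcal/mol: the second reaction's step is the lower by 1.1 kcal/mol. And the step from enthalpy to free energy? From enthalpy to free energy (harmonic, 1 atm) the first reaction's barrier shifts by +0.3 kcal/mol and the second's by +0.9 kcal/mol: the two steps are about the same. A sceptic asks next whether either zero-point step is unusual among reactions of its own kind. Among the 4,051 computed reactions from one molecule with no hydrogen among the atoms whose bonds form or break the zero-point step has a median of -1.8 kcal/mol and its first and last tenth at -3.3 kcal/mol and -0.8 kcal/mol: the first reaction's, -2.1 kcal/mol, lies between these two tenths. The second reaction's zero-point step, -3.2 kcal/mol, lies between the first and the last tenth of the 2,900 computed reactions from one molecule with a hydrogen among the atoms whose bonds form or break: median -3.7 kcal/mol, first and last tenth -5.5 kcal/mol and -2.6 kcal/mol. The fifth entry for each reaction stands at another standard state; what does that move do? A move of the standard state from 1 atm to 1 M changes neither free-energy barrier: one species goes in and one saddle point comes out in each reaction. Now the opening question can be taken up. Counted as the first reaction's barrier less the second's, the gap is -2.3 kcal/mol in electronic energy and -1.4 kcal/mol in free energy (low modes after Grimme, 1 M): it has moved by less than 1.0 kcal/mol. How often do pairs of this kind show the same ordering of zero-point steps? As in 81 of 100 pairs of this kind, the reaction with a hydrogen among the atoms whose bonds form or break has the lower zero-point step.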